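`O=[CH:9][NH:2][C:8](=O)[OH:6]`

Note to self: bonds to make and break between C9, O6, N2 and C8, in `O=[CH:9][NH:2][C:8](=O)[OH:6]>>O=[CH:9][OH:6].O=[C:8]=[NH:2]`. The steps of one class all share one pattern of changing bonds between the same elements; in this step a carbon-oxygen bond forms, a carbon-nitrogen bond breaks, a carbon-oxygen bond breaks and a carbon-nitrogen single bond becomes a double bond; the members are steps that start from one molecule, taken from two public data sets and computed anew. Membership goes by the changing bonds and by which of them share an atom, not by what else the molecule bears; the largest member has 10 non-hydrogen atoms. The single reactant has one nitrogen, N2, which carries a hydrogen and is bonded to two carbons. C9 is a formyl carbon: it bears a hydrogen and a doubly bonded oxygen. C8 is the carbon of a carboxylic acid group: it bears a doubly bonded oxygen and the hydroxyl oxygen O6, which carries a hydrogen of its own. Nothing else is attached. O6 is the atom that changes partner: C8-O6 breaks and C9-O6 forms. N2 gives up C9 as N2-C9 breaks, and N2-C8 rises to a double bond. At the saddle point the reacting atoms C9, N2, C8 and O6 form a ring of four atoms. Two molecules come out. One is formic acid, in which C9 now bears a hydroxyl group beside its hydrogen and doubly bonded oxygen. The other is isocyanic acid, a chain of three heavy atoms in which C8 now bears two double bonds, one to N2 and one to its oxygen, and N2 bears one hydrogen. The two barriers told here count from the minimum at the reactant end of the path; in this class one molecule passes through the saddle point; all at B3LYP-D3(BJ)/def2-SVP in the gas phase, the geometries and harmonic frequencies too. Zero-point energy is what a molecule's vibrations keep at absolute zero; a barrier takes in its change from starting point to saddle point. This step's barrier is 61.6 kcal/mol in electronic energy and 58.9 kcal/mol with zero-point energy: a correction of -2.7 kcal/mol. Among 134 steps of this class the correction runs from -4.0 kcal/mol to -2.3 kcal/mol in four cases of five, with -3.2 kcal/mol as its median; the step told here lies inside that range. With 3.2 kcal/mol taken off, the electronic barrier met the barrier with zero-point energy within 0.9 kcal/mol in at least four of five counted steps; the same serves for a further step of the class. Applied here the rule yields 58.4 kcal/mol, the calculation 58.9 kcal/mol; that leaves 0.5 kcal/mol, which is inside the margin.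

How often such an estimate holds was counted on some computed cases of the class; for further cases it may hold less often.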